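How far does the barrier of this step differ between two kinds of calculation, and what should I allow for on the next step of its kind?

Start with the left side of `C/[CH:2]=[N+:3](\[O-:9])[CH3:8]>>C/[CH:2]=[N:3]\[O:9][CH3:8]`, where C2 carries a methyl group and one hydrogen, and N3 carries the methyl carbon C8 and the oxygen O9. In this step, as in every member of its class, a carbon-oxygen bond forms and a carbon-nitrogen bond breaks; the members are steps that start from one molecule, all from a public data set and recomputed here. For the class it counts which bonds change and which of them share an atom, nothing else in the molecule; no member has more than 10 non-hydrogen atoms.

Now look closely at that left side. The molecule is a nitrone: C2 and N3 share a double bond, N3 bears a positive formal charge, and O9, bonded to N3 alone, bears a negative formal charge. C8 has three hydrogens and one single bond to N3. N3 and O9 are directly bonded, so the methyl group passes between neighbouring atoms. C8 is the atom that both bond changes share: C8-N3 breaks and C8-O9 forms in the same step. The product is the methyl ether of an oxime. Its new bond is C8-O9, O9 now bears N3 and C8 with no formal charge, and N3, also uncharged, now bears C2 and O9 alone.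

Both barriers are electronic energies in the gas phase, counted from the minimum at the reactant end of the path, on geometries from B3LYP-D3(BJ)/def2-SVP. This step's barrier is 76.1 kcal/mol at M06-2X/def2-TZVP and 73.7 kcal/mol at ωB97M-V/def2-TZVP: it moves by -2.4 kcal/mol. For that change the class's median is -2.1 kcal/mol over 145 steps computed alike; eight of ten lie between -3.2 kcal/mol and +0.1 kcal/mol; this step lies inside that span. Here the allowance outweighs the class's median move, -2.1 kcal/mol; what carries over to a next step computed alike is the barrier at M06-2X/def2-TZVP plus the class's median, with an allowance of 2.2 kcal/mol, as an estimate of the barrier at ωB97M-V/def2-TZVP: the sum lay that near in eight of ten or more of the steps counted. This step's own two misses: 2.4 kcal/mol with nothing added, 0.3 kcal/mol with the median added (74.0 kcal/mol against 73.7 kcal/mol); the second is within the allowance. This step is one of the 145 steps counted.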